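`C[Si](C)(C)C[Si:5](C)(C)[CH2:4][C:7]#[N:1]`

One bond has to form, Si5-N1, and one has to break, Si5-C4. The reaction as drawn is `C[Si](C)(C)C[Si:5](C)(C)[CH2:4][C:7]#[N:1]>>C[Si](C)(C)C[Si:5](C)(C)[N:1]=[C:7]=[CH2:4]`. As drawn, from left to right, this step is a 1,3 shift of silicon from carbon to nitrogen in alpha-silyl nitriles. Si5 carries two methyl groups and a methylene carbon that leads on to a second silicon with three methyl groups of its own. This whole silyl unit leaves C4 for N1, the terminal atom of the cyano group. The bonds around the second silicon are drawn alike on both sides. In the drawn product, C4 is a terminal methylene carbon, C4-C7 rises to a double bond, and C7-N1 goes from the triple bond of the cyano group to a double bond.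

The saddle point of this step and the minima on both sides of it were optimised at B3LYP-D3(BJ)/def2-SVP. Three further levels enter as single points on those geometries: M06-2X/6-31G(d), M06-2X/6-311+G(d,p) and ωB97X-D/def2-SVP. The questions are plain ones. How high does the saddle point stand above the reactant? How much does that number differ from level to level, for this one saddle point? And what energy separates the two ends of the path?

The setting, unless another is named: electronic energy, B3LYP-D3(BJ)/def2-SVP, the gas phase, with a barrier measured from the reactant at its lowest located minimum.

The shifts come ahead of the barriers themselves, starting with the first of the single-point levels. Going from B3LYP-D3(BJ)/def2-SVP to M06-2X/6-31G(d)//B3LYP-D3(BJ)/def2-SVP, in electronic energy in the gas phase, moves the barrier, counted from the reactant at its lowest located minimum, by 0.7 kcal/mol: the two values count as about the same. For the remaining comparison, going from B3LYP-D3(BJ)/def2-SVP to ωB97X-D/def2-SVP//B3LYP-D3(BJ)/def2-SVP, in electronic energy in the gas phase, raises the barrier, counted from the reactant at its lowest located minimum, by 3.0 kcal/mol.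

Now the barriers, in the same order of levels, starting from the level of the geometry. For this silicon shift, the calculation opens with a barrier of 53.7 kcal/mol above the reactant at its lowest located minimum, in electronic energy at B3LYP-D3(BJ)/def2-SVP in the gas phase. The first single point returns a barrier of 53.0 kcal/mol above the reactant at its lowest located minimum, in electronic energy at M06-2X/6-31G(d)//B3LYP-D3(BJ)/def2-SVP in the gas phase. Next comes a barrier of 52.7 kcal/mol above the reactant at its lowest located minimum, in electronic energy at M06-2X/6-311+G(d,p)//B3LYP-D3(BJ)/def2-SVP in the gas phase. The remaining single point yields a barrier of 56.7 kcal/mol above the reactant at its lowest located minimum, in electronic energy at ωB97X-D/def2-SVP//B3LYP-D3(BJ)/def2-SVP in the gas phase.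

The two ends of the path have their own numbers, taken in the same sequence. The level of the geometry assigns the step a 7.2 kcal/mol reaction energy between the reactant and the product, each at its lowest located minimum, in electronic energy at B3LYP-D3(BJ)/def2-SVP in the gas phase. The first single point assigns it an 11.0 kcal/mol reaction energy between the reactant and the product, each at its lowest located minimum, in electronic energy at M06-2X/6-31G(d)//B3LYP-D3(BJ)/def2-SVP in the gas phase. Next comes a 9.9 kcal/mol reaction energy between the reactant and the product, each at its lowest located minimum, in electronic energy at M06-2X/6-311+G(d,p)//B3LYP-D3(BJ)/def2-SVP in the gas phase. The remaining single point returns a 9.8 kcal/mol reaction energy between the reactant and the product, each at its lowest located minimum, in electronic energy at ωB97X-D/def2-SVP//B3LYP-D3(BJ)/def2-SVP in the gas phase.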